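Which bonds have to be made and broken in `C[S@@:8]([C@@H:3](C#N)[CH3:1])=[O:2]>>N#C[CH:3]=[CH2:1].C[S:8][OH:2]`? The step drawn here, read from left to right, is a sulfoxide syn elimination. On the left you have one molecule, the sulfoxide `[CH3:1][C@H:3](C#N)[S@:8](C)=[O:2]`. On the right you have two: acrylonitrile, `[CH2:1]=[CH:3]C#N`, and the sulfenic acid `C[S:8][OH:2]`. What is new on the product side? The H1-O2 bond forms. What is gone? H1-C1 breaks, and C3-S8 breaks, which parts the two product molecules. Look at the bonds between the heavy atoms as well: C1-C3 rises to a double bond, and S8-O2 drops to a single bond. What sits at the reacting atoms? C1 is a methyl carbon on the left and a methylene end on the right. C3 carries the cyano group, and S8 carries a methyl group. C3 and S8 are both stereocentres as drawn on the left, and neither is one on the right. At the transition state, H1, C1, C3, S8 and O2 form a ring of five atoms.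

In this class one molecule becomes two; for both reaction energies the reactant side's energy is taken off the product side's: a difference between the separate, relaxed molecules of the two sides; energies, geometries and harmonic frequencies alike come from B3LYP-D3(BJ)/def2-SVP, gas phase. For this step the calculation gives a reaction energy of 11.6 kcal/mol in electronic energy and of 9.1 kcal/mol with zero-point energy: its correction is -2.5 kcal/mol. Zero-point energy is what vibrations hold even at absolute zero; one molecule ends as two, so some vibrations have turned into free motion, and the product side holds less zero-point energy. Over all 8,144 computed steps in which one molecule becomes two, whatever their class, none larger than 24 non-hydrogen atoms, the median of the corrections is -3.8 kcal/mol and four in five fall between -5.0 kcal/mol and -2.4 kcal/mol; a step of an unknown class can go by this: take 3.8 kcal/mol off its electronic reaction energy, give or take 1.4 kcal/mol. For the 93 steps counted in this class alone the correction has a median of -2.9 kcal/mol and spans -3.2 kcal/mol to -2.5 kcal/mol in four cases of five; this step's own correction lies at the upper end of that range. The reaction energy with zero-point energy of a further step of this class is estimated by its electronic reaction energy less 2.9 kcal/mol, the margin being 0.4 kcal/mol (how far that range reaches from its median); it is the correction's spread that the margin measures: how accurate the reaction energy is at this level is another matter. For this step the count of molecules alone leads to 7.8 kcal/mol, the calculation to 9.1 kcal/mol: a gap of 1.3 kcal/mol, inside the count's margin of 1.4 kcal/mol. The class's rule, worked likewise: 11.6 kcal/mol less 2.9 kcal/mol gives 8.7 kcal/mol, 0.4 kcal/mol from the computed 9.1 kcal/mol, inside the class's margin of 0.4 kcal/mol; here the class's rule comes nearer.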